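The forecaster thought first of what the product has to carry. The starting material `[O:7]=[CH:6][C:5]1([CH:1]=[O:3])CO1` is an oxirane whose ring carbon C5 bears two formyl groups, one built from C1 and O3, the other from C6 and O7. In the product `[CH-:6]=[O+:7][C@@H:1]1[O:3][C@:5]12CO2` the atoms C5, C1 and O3 make a second three-membered ring that shares C5 with the old one, and O7 sits between C1 and C6 with a formal positive charge on O7 and a formal negative charge on C6. Written with its labels, the step is `C1O[C:5]1([CH:6]=[O:7])[CH:1]=[O:3]>>C1O[C@@:5]12[O:3][C@H:1]2[O+:7]=[CH-:6]`. Three bonds are involved as drawn: O3-C5 forms, C1-O7 forms and C5-C6 breaks, and the reacting atoms make a ring of five atoms at the saddle point.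

The forecaster reasoned that two small rings on one carbon and separated charges should both cost energy. It reasoned that the step should therefore run steeply against the energy, and that the saddle point should lie close to the product. The forecaster argued that the neighbouring groups would give no support, since negative charge would build up on C6 with nothing there to hold it. From this it expected a barrier above what ring-shaped rearrangements commonly need. On the lengths, the forecaster held that both new carbon-oxygen bonds should already be short. It expected O3-C5, closing inside a tight ring, to be the shorter of the two, and it expected C1-O7 to be somewhat longer.

Now to the geometry that the calculation finds. The saddle point shows 1.92 Å for O3-C5 and 1.52 Å for C1-O7 and 2.56 Å for C5-C6 at the transition state. For scale, the calculation gives O3-C5 measuring 1.40 Å at the product end of the path and C1-O7 measuring 1.42 Å, and the departing bond starts from C5-C6 measuring 1.50 Å at the reactant end of the path. Set side by side, C1-O7 at the transition state, 1.52 Å, is shorter than O3-C5, 1.92 Å.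

How far has each bond gone? Here the bond orders are of Wiberg's kind, in the IAO basis and the charges are IAO charges, at B3LYP-D3(BJ)/def2-SVP. By that count C5-C6 has made 91% of its change in bond order at the transition state, and C1-O7 has made 80% of its change in bond order. For the ring closure, O3-C5 has made 46% of its change in bond order. Over the set, the three forming and breaking bonds have made 73% of their change in bond order on average. As for the course of events, the path has a single stage, and along the path C5-C6 changes before O3-C5. The vibration that carries the molecule over the top is a single imaginary frequency of 408i cm-1, and O3-C5 makes up 64% of the stretching of the three forming and breaking bonds in the imaginary mode.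

The forecaster's worry about C6 can be held against the charges. The calculation gives a charge of 0.25 e on C6 at the reactant end of the path and a charge of -0.17 e on C6 at the transition state. On the carbon that it leaves, the calculation gives a charge of 0.09 e on C5 at the reactant end of the path and a charge of 0.34 e on C5 at the transition state.

What does all this cost? For the energies, the level is ωB97M-V/def2-TZVP//B3LYP-D3(BJ)/def2-SVP in the gas phase and the energies are given in electronic energy, unless something else is named; a barrier is counted from the minimum at the reactant end of the path. The calculation gives a reaction energy of 86.1 kcal/mol in electronic energy between the minima at the two ends of the path at ωB97M-V/def2-TZVP//B3LYP-D3(BJ)/def2-SVP in the gas phase. The climb to the saddle point comes out as a barrier of 106.9 kcal/mol in electronic energy above the minimum at the reactant end of the path at ωB97M-V/def2-TZVP//B3LYP-D3(BJ)/def2-SVP in the gas phase. Across the three methods, on this one geometry the barrier in electronic energy above the minimum at the reactant end of the path in the gas phase comes to 109.6 kcal/mol at B3LYP-D3(BJ)/def2-SVP, 110.4 kcal/mol at M06-2X/def2-TZVP and 106.9 kcal/mol at ωB97M-V/def2-TZVP.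

That leaves the guesses, one at a time. On the place of the saddle point along the path: the blind forecast that the transition state would be late holds: this is a late transition state. On the height of the climb: the blind forecast of 62.0 kcal/mol for the barrier in electronic energy above the minimum at the reactant end of the path at ωB97M-V/def2-TZVP//B3LYP-D3(BJ)/def2-SVP in the gas phase came out 44.9 kcal/mol too low. On the ring-closing bond: the blind forecast of 1.75 Å for O3-C5 at the transition state came out 0.17 Å too short. On the bond from the migrating oxygen: the forecast of 1.85 Å for C1-O7 came out 0.33 Å too long.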